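Look at what stands on the reacting atoms, as drawn. The formyl member runs like this: `C[Si](C)(C)O[C:1](=[CH2:8])[O:2][CH2:6]/[CH:5]=[CH:9]/C=O>>C[Si](C)(C)O[C:1]([CH2:8][C@@H:9](C=O)[CH:5]=[CH2:6])=[O:2]`. You see C1 carrying the silyloxy group, O2 and a double bond to the methylene end, C8. From O2 the chain goes on to C6, then to C5, and C5 is double-bonded to C9. C9 bears the formyl group. Now its partner: `C[Si](C)(C)O[C:1](=[CH2:8])[O:2][CH2:6]/[CH:5]=[CH:9]/F>>C[Si](C)(C)O[C:1]([CH2:8][C@@H:9](F)[CH:5]=[CH2:6])=[O:2]`. What has changed? Only the group on C9, which here is a fluorine atom.

Where does that group sit relative to the bonds that change? Right on an atom that gains a bond. C8-C9 forms and O2-C6 breaks, and the reacting atoms make a ring of six atoms at the transition state, in a chair. As drawn, C1-O2 rises to a double bond and C6-C5 rises to a double bond. C8-C1 drops to a single bond, and C5-C9 drops to a single bond.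

What would you expect from the structures alone? The forecaster reasoned that C8 would be a nucleophilic end pushing into C9. It reasoned that anything helping C9 accept electron density should bring the barrier down. The forecaster thought that the formyl group would draw density out of the C5-C9 double bond and, mistakenly, that this would make C9 an inviting partner, when it is the far carbon, C5, that the group makes electrophilic. The forecaster thought that fluorine would push back through its lone pairs and leave C9 less electrophilic, which is probably mistaken too, since that push goes mainly to C5 and fluorine leaves its own carbon electron-poor. The forecaster concluded that the formyl member would have the lower barrier, and it guessed the gap between the two.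

Unless something else is named, an energy here is an electronic energy at ωB97M-V/def2-TZVP on geometries from B3LYP-D3(BJ)/def2-SVP in the gas phase and a barrier is counted from the reactant at its lowest located minimum. The blind forecast that the formyl member would have the lower barrier does not hold: the barrier in electronic energy above the reactant at its lowest located minimum at ωB97M-V/def2-TZVP//B3LYP-D3(BJ)/def2-SVP in the gas phase for the formyl member, 25.6 kcal/mol, is higher than that for the fluoro member, 24.2 kcal/mol. Concerning the size of the gap, the blind forecast of 3.0 kcal/mol for the gap by which the formyl member would lie below the other, both barriers taken in electronic energy above the reactant at its lowest located minimum at ωB97M-V/def2-TZVP//B3LYP-D3(BJ)/def2-SVP in the gas phase, came out 4.4 kcal/mol too large. Read from one member to the other, the barrier in electronic energy above the reactant at its lowest located minimum at ωB97M-V/def2-TZVP//B3LYP-D3(BJ)/def2-SVP in the gas phase of the formyl member lies 1.4 kcal/mol above that of the fluoro member.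

So what do you find at the two transition states? Charges are IAO charges and bond orders are Wiberg bond orders in the IAO basis, at B3LYP-D3(BJ)/def2-SVP. Take the forming and the breaking bond in each member: which has come further? At the transition state of the fluoro member, O2-C6 is further along than C8-C9. At the transition state of the formyl member, C8-C9 is less advanced than O2-C6. And where on the path do the two saddle points stand? The transition state is early in both members. Now lay the members side by side: the two members are about the same in the share of its change in bond order that C8-C9 has made, the share of its change in bond order that O2-C6 has made, the charge on O2 and the charge on C6, all at the transition state.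

What differs, then? Go to the atom that carries the changed group. At C9, the charge on C9 at the transition state of the fluoro member, 0.21 e, is more positive than that at the transition state of the formyl member, -0.13 e. Now cross to the other end of the new bond. At C8, the charge on C8 at the transition state of the fluoro member, -0.37 e, is more negative than that at the transition state of the formyl member, -0.34 e.

Where does the step end? The reaction energy in electronic energy between the reactant and the product, each at its lowest located minimum at ωB97M-V/def2-TZVP//B3LYP-D3(BJ)/def2-SVP in the gas phase for the fluoro member, -35.9 kcal/mol, is lower than that for the formyl member, -32.5 kcal/mol. And at the level of the geometries? The barrier in electronic energy above the reactant at its lowest located minimum at B3LYP-D3(BJ)/def2-SVP in the gas phase for the fluoro member, 19.7 kcal/mol, is lower than that for the formyl member, 21.5 kcal/mol.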